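`C[CH:8]=[CH2:10].N#Cc1cccc([C:2](=[O:3])[O:6][OH:4])c1>>C[C@H:8]1[CH2:10][O:4]1.N#Cc1cccc([C:2]([OH:3])=[O:6])c1`

`FC(F)(F)C(F)(F)[CH:8]=[CH2:10].N#Cc1cccc([C:2](=[O:3])[O:6][OH:4])c1>>FC(F)(F)C(F)(F)[C@H:8]1[CH2:10][O:4]1.N#Cc1cccc([C:2]([OH:3])=[O:6])c1`

The two reactions shown share their class: either one, taken from left to right as drawn, is an epoxidation of an alkene by a peracid (the Prilezhaev reaction).

A single group separates the two reactions: the methyl member has a methyl group on C8, and the pentafluoroethyl member has a pentafluoroethyl group on that atom. Two molecules stand on the left-hand side of each reaction. One is a terminal alkene, with a double bond between C8 and C10 and a methylene end at C10. The other, the same in both members, is a peracid: a benzene ring carries a cyano group and, meta to it, the carbon C2. C2 holds O3 by a double bond and O6 by a single bond; O6 is bonded to O4, and O4 bears H4. Two molecules also stand on the right-hand side: an epoxide, whose three-membered ring consists of C8, C10 and O4, and a carboxylic acid, in which C2 holds O6 by a double bond and O3 by a single bond, with the former H4 on O3.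

Three bonds are new on the right-hand side: C10-O4, C8-O4 and H4-O3. Two are gone: O4-H4 and O4-O6. C10-C8 drops to a single bond, O6-C2 rises to a double bond, and C2-O3 drops to a single bond. The changed group sits directly on C8, an atom whose bonds change: on an alkene carbon on the left-hand side and on a ring carbon of the epoxide on the right-hand side. In the pentafluoroethyl member, the group's carbon bonded to C8 bears two fluorine atoms, and the carbon beyond it bears three.

The same structures, optimised at B3LYP-D3(BJ)/def2-SVP, are used for both kinds of energy, and the harmonic frequencies come from that level; the level B3LYP-D3(BJ)/def2-SVP and the gas phase are common to the four reaction energies; both reaction energies are defined alike: the difference between the separate, relaxed molecules of the two sides, with the left-hand side subtracted; a difference of 1.0 kcal/mol or less is too close to call; above that, the lower reaction energy is the more negative or less positive one; a molecule's zero-point-corrected energy takes in, beside the electronic energy, the energy that its harmonic vibrations keep at absolute zero. In electronic energy, -49.6 kcal/mol is computed as the reaction energy of the methyl member, -48.0 kcal/mol as that of the pentafluoroethyl member; the two differ by 1.6 kcal/mol, with the methyl member the lower. Taken in the zero-point-corrected energy, the reaction energy is -47.8 kcal/mol in the methyl member's case and -46.3 kcal/mol in the pentafluoroethyl member's: the methyl member is lower in reaction energy by 1.5 kcal/mol. On paper, the pentafluoroethyl member's reaction forwards and the methyl member's backwards add up to an exchange, whose energy is the pentafluoroethyl member's reaction energy less the methyl member's. From electronic energy to the zero-point-corrected energy, +1.8 kcal/mol is the shift of the methyl member's reaction energy and +1.7 kcal/mol that of the pentafluoroethyl member's: the difference goes from +1.6 kcal/mol to +1.5 kcal/mol, a change of 0.1 kcal/mol. In this class, where 570 pairs of 412 reactions are counted, by size, reaction energies shift by 1.5 kcal/mol in the median and differences change by 0.1 kcal/mol; eight in ten differences change by no more than 0.2 kcal/mol; 314 pairs can be ranked in electronic energy, and in the zero-point-corrected energy the ranking is unchanged in 288, reversed in none and lost, as too close, in 26; that count includes this pair. Looking ahead to the next pair of this class, the difference in electronic energy is kept as the estimate in the zero-point-corrected energy, with 0.2 kcal/mol either way covering eight cases out of ten; in 288 of the 314 ranked pairs the lower member stays the same; the 0.1 kcal/mol of a difference compares with 1.5 kcal/mol for a reaction energy on its own: at least double; the counts compare one setting with the other and give no verdict on the harmonic treatment. This pair's own difference changes by 0.1 kcal/mol between the two settings, within the rule's 0.2 kcal/mol; and the methyl member keeps the lower reaction energy from electronic energy to the zero-point-corrected energy.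

How often such an estimate holds was counted on some computed cases of the class; for further cases it may hold less often.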